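Reactant as drawn, `CC(C)[C@@H]1[C@@H]([N+](=O)[O-])[C@H:1]2[CH:4]=[CH:5][C@@H:3]1[C:2](=O)[O:8]2`: C1 carries the ring oxygen O8 and C3 carries the carbonyl carbon C2. The ring carbon next to C1 bears the nitro group, and the ring carbon next to C3 bears the isopropyl group. C4 and C5 form the bridge with the double bond, which links C1 to C3 on the other side.

The whole step reads `CC(C)[C@@H]1[C@@H]([N+](=O)[O-])[C@H:1]2[CH:4]=[CH:5][C@@H:3]1[C:2](=O)[O:8]2>>O=[C:2]=[O:8].CC(C)[C@@H]1[C@@H]([N+](=O)[O-])[CH:1]=[CH:4][CH:5]=[CH:3]1`.

As drawn, from left to right, this step is a retro-Diels-Alder loss of carbon dioxide from the bicyclic adduct of a 2-pyrone and an alkene.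

Two bonds break, C3-C2 and C1-O8. On the ring, C3-C5 and C4-C1 each rise to a double bond, and C5-C4 drops to a single bond. On the leaving fragment, O8-C2 rises to a double bond.

So how high is the climb, and how much comes back? The forecaster reasoned that carbon dioxide is an exceptionally stable molecule to lose and that the diene gains conjugation as the bridged bicycle opens. It reasoned that these gains should keep the climb in check. The forecaster expected the reaction to run clearly downhill for the same reasons.

Now the numbers. Energies are given in electronic energy at ωB97M-V/def2-TZVP//B3LYP-D3(BJ)/def2-SVP in the gas phase, unless something else is named, and a barrier is counted from the reactant at its lowest located minimum.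

For the climb to the saddle point, the calculation finds a barrier of 39.3 kcal/mol in electronic energy above the reactant at its lowest located minimum at ωB97M-V/def2-TZVP//B3LYP-D3(BJ)/def2-SVP in the gas phase. The blind forecast of 29.0 kcal/mol for the barrier in electronic energy above the reactant at its lowest located minimum at ωB97M-V/def2-TZVP//B3LYP-D3(BJ)/def2-SVP in the gas phase came out 10.3 kcal/mol too low.

Where does the count start? The minimum at the other end of this question is the one tied to the path itself, and from there the calculation has a barrier of 39.3 kcal/mol in electronic energy above the minimum at the reactant end of the path at ωB97M-V/def2-TZVP//B3LYP-D3(BJ)/def2-SVP in the gas phase.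

Next question: what do other levels make of the same saddle point? In the calculation, on the geometries optimised at B3LYP-D3(BJ)/def2-SVP, the saddle point's and those of the minima on both sides, the barrier in electronic energy above the reactant at its lowest located minimum in the gas phase comes to 32.3 kcal/mol at B3LYP-D3(BJ)/def2-SVP, 31.4 kcal/mol at B3LYP-D3(BJ)/6-31G(d), 39.5 kcal/mol at M06-2X/6-311+G(d,p), 39.9 kcal/mol at ωB97X-D/def2-SVP and 39.3 kcal/mol at ωB97M-V/def2-TZVP.

Each one can be held against the level of the geometries. Set against B3LYP-D3(BJ)/def2-SVP, B3LYP-D3(BJ)/6-31G(d)//B3LYP-D3(BJ)/def2-SVP moves the barrier, counted from the reactant at its lowest located minimum, by 0.9 kcal/mol, which counts as about the same, both in electronic energy in the gas phase. Next, set against B3LYP-D3(BJ)/def2-SVP, M06-2X/6-311+G(d,p)//B3LYP-D3(BJ)/def2-SVP raises the barrier, counted from the reactant at its lowest located minimum, by 7.3 kcal/mol, both in electronic energy in the gas phase. Then set against B3LYP-D3(BJ)/def2-SVP, ωB97X-D/def2-SVP//B3LYP-D3(BJ)/def2-SVP raises the barrier, counted from the reactant at its lowest located minimum, by 7.6 kcal/mol, both in electronic energy in the gas phase.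

That leaves where the step leads. The path ends with a -3.7 kcal/mol reaction energy in electronic energy between the minima at the two ends of the path at ωB97M-V/def2-TZVP//B3LYP-D3(BJ)/def2-SVP in the gas phase. The geometry level gives a -7.0 kcal/mol reaction energy in electronic energy between the minima at the two ends of the path at B3LYP-D3(BJ)/def2-SVP in the gas phase. The products come with a -1.3 kcal/mol reaction energy in electronic energy between the separate, relaxed molecules of the two sides at ωB97M-V/def2-TZVP//B3LYP-D3(BJ)/def2-SVP in the gas phase. The blind forecast of -15.0 kcal/mol for the reaction energy in electronic energy between the separate, relaxed molecules of the two sides at ωB97M-V/def2-TZVP//B3LYP-D3(BJ)/def2-SVP in the gas phase came out 13.7 kcal/mol too low.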